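Which bonds change when this cation closes its ring, and what sits on each reacting atom?

Let us read the groups off the reaction as drawn: `C[C:5](=[CH2:7])[C:8](=[OH+])/[CH:6]=[CH:2]/C(F)(F)F>>C[C+:5]1[CH2:7][C@@H:2](C(F)(F)F)[CH:6]=[C:8]1O`. As drawn, from left to right, this step is a Nazarov cyclisation.

Start at the centre of the chain, at C8. It carries the oxygen through a carbon-oxygen double bond, and that oxygen bears a hydrogen and the positive charge, so the reactant is a protonated ketone. Besides the oxygen, C8 has two neighbours, C5 and C6, and each of them belongs to a carbon-carbon double bond. On one side, C5 bears a methyl group and is double-bonded to C7, a methylene end with two hydrogens and no other substituent. On the other side, C6 bears one hydrogen and is double-bonded to C2, which bears one hydrogen and the trifluoromethyl group. That double bond is drawn trans, with C8 and the trifluoromethyl group on opposite sides.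

The two ends of this five-carbon chain, C7 and C2, are the atoms that meet. C7-C2 forms, and the new bond closes a ring of five carbons: C5, C7, C2, C6 and C8. C7-C5 drops to a single bond, C6-C2 drops to a single bond, the carbon-oxygen bond at C8 drops to a single bond, and C8-C6 rises to a double bond. In the product, `C[C+:5]1[CH2:7][C@@H:2](C(F)(F)F)[CH:6]=[C:8]1O`, C2 is a stereocentre with its hydrogen and the trifluoromethyl group, C8 bears a hydroxyl group, and C5 bears the methyl group and the positive charge.

Counted from the reactant at its lowest located minimum: electronic energies, gas phase, geometries from B3LYP-D3(BJ)/def2-SVP throughout. At B3LYP/def2-SVP this step's barrier is 18.5 kcal/mol, at B3LYP-D3(BJ)/def2-SVP 17.0 kcal/mol: a move by -1.5 kcal/mol. Its class, 133 steps computed alike, has a median of -1.4 kcal/mol for that change, with eight of ten from -2.2 kcal/mol to -0.6 kcal/mol: this step lies inside that span. In eight of ten or more of these steps the class's median, added to the barrier at B3LYP/def2-SVP, gave the barrier at B3LYP-D3(BJ)/def2-SVP to within 0.8 kcal/mol: on a next step of the class computed alike allow for that much. On this step itself 18.5 kcal/mol with the median added gives 17.1 kcal/mol, 0.1 kcal/mol from the 17.0 kcal/mol at B3LYP-D3(BJ)/def2-SVP: within that allowance; with nothing added the two barriers lie 1.5 kcal/mol apart; this step is itself among the 133 steps counted.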